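In the nitrile imine `CC[C:4]#[N+:8][N-:6]C` an ethyl group sits on C4 and a methyl group on N6, and N8 stands between these two atoms. In the nitrile `CN(C)[C:2]#[N:7]` a dimethylamino group sits on C2, while N7 carries no substituent. The product is `CC[c:4]1[n:8][n:6](C)[c:2](N(C)C)[n:7]1`. The step drawn here, read from left to right, is a 1,3-dipolar cycloaddition of a nitrile imine to a nitrile. C4, N8 and N6 make up an open chain of three atoms, with C4 and N6 as its ends. C4-N8 is drawn as a triple bond, N8 bears a formal positive charge and N6 a formal negative charge. The partner brings a second triple bond, N7-C2, with formal charge on neither atom. Two bonds form: C4-N7 joins the carbon end of the chain to the nitrile nitrogen, and N6-C2 joins the nitrogen end of the chain to the nitrile carbon. These two new bonds close a five-membered ring of three nitrogens and two carbons, in which C4-N8 and N7-C2 are ring bonds. C4 now bears N7, N6 now bears C2, and N7 links C4 to C2. The product is drawn with formal charge on none of its atoms. Both barriers count from the separated molecules, at B3LYP-D3(BJ)/def2-SVP, with geometries and harmonic frequencies of that level, as ideal gases at 298.15 K and 1 atm each; in this class two molecules meet at the saddle point. The Gibbs free energy of activation is the electronic barrier plus the changes in zero-point energy and thermal enthalpy, plus the entropy term, which is minus the temperature times the change in entropy. In free energy the barrier of this step reads 16.4 kcal/mol, in electronic energy 2.2 kcal/mol: they differ by the correction, +14.2 kcal/mol. Two molecules become one unit at the saddle point, so free motion turns into vibration: the entropy term alone comes to +13.9 kcal/mol. Among 39 steps of this class the correction runs from +12.2 kcal/mol to +14.0 kcal/mol in four cases of five, with +13.2 kcal/mol as its median; the step told here lies over that range. To estimate a further step of this class, add 13.2 kcal/mol to its electronic barrier and expect to be within 1.0 kcal/mol, as for at least four in five counted steps. This step's own sum, 15.4 kcal/mol, misses the computed 16.4 kcal/mol by 1.0 kcal/mol: inside the margin; the margin is the longer of that range's two sides from the median, so a step beyond the end nearer the median can still lie inside it.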